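`C[C@@H:6]1[O:5][C:9](=O)[CH2:4][CH:2]=[C:3]1Oc1ccccc1`

Note to self: start with the groups. C6 carries a methyl group and a hydrogen and is a stereocentre; it is bonded to the ring oxygen O5 on one side and to C3 on the other. C3 carries the phenoxy group and shares the ring double bond with C2. C4 is a methylene group between C2 and the carbonyl carbon C9, and C9 holds O5 as well as its own carbonyl oxygen. Going round, the ring runs C6, O5, C9, C4, C2, C3: a six-membered cyclic ester. The reaction as drawn: `C[C@@H:6]1[O:5][C:9](=O)[CH2:4][CH:2]=[C:3]1Oc1ccccc1>>C/[CH:6]=[C:3](/Oc1ccccc1)[CH:2]=[CH2:4].O=[C:9]=[O:5]`.

Now walk round the ring. Two bonds break, C4-C9 and C6-O5, and these are exactly the two bonds that hold C9 and O5 in the ring. C9 leaves with both its oxygens as carbon dioxide, so O5-C9 rises to a double bond. What remains is a chain of four carbons: C4, C2, C3, C6. Each chain end has given up one bond, and the ring double bond stands in the middle of the chain. Redrawing it, C4-C2 rises to a double bond, C3-C6 rises to a double bond, and C2-C3 drops to a single bond. The result is a diene. A quick count of drawn double bonds: the reactant has two, the ring one and the carbonyl; the products have four, two in the diene and two in carbon dioxide. The two broken single bonds make up the difference.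

The phenyl ring stays as it is, the phenoxy group stays on C3 and the methyl group stays on C6. In the diene, C6 is a double-bond carbon with one hydrogen, so the stereocentre is gone. Read backwards, the step is carbon dioxide adding across the ends of a diene, its carbon at C4 and one of its oxygens at C6.

What does it cost to reach the saddle point?

Energies are electronic, at B3LYP-D3(BJ)/def2-SVP; the barrier is counted from the minimum at the reactant end of the path; each number in a solvent rests on single points at the gas-phase geometries and is set against the gas phase; 0.5 kcal/mol or less counts as about the same. For this loss of carbon dioxide the calculation finds a barrier of 43.2 kcal/mol in the gas phase. For acetonitrile, the conductor-like model lowers the barrier by 2.5 kcal/mol; SMD lowers it by 2.0 kcal/mol. For toluene, the conductor-like model lowers the barrier by 1.2 kcal/mol; SMD lowers it by 0.8 kcal/mol. Of the two solvents in the conductor-like model, acetonitrile gives the lower barrier, by 1.3 kcal/mol. The charges are IAO charges. The labelled atoms are the six ring atoms as drawn, C2, C3, C4, C6, O5 and C9: at them C4-C9 and C6-O5 break, C4-C2, C3-C6 and O5-C9 rise to double bonds, and C2-C3 drops to a single bond. The labelled atoms bear about as much charge, whatever its sign, at the transition state as at the reactant end of the path. Take 100 steps computed alike whose labelled atoms bear about as much charge, signs aside, at the transition state: acetonitrile in the conductor-like model lowers the barrier in 46 of them, leaves it about the same in 36 and raises it in 18; this step is among the 46 with the lower barrier; in SMD acetonitrile lowers this step's barrier. On the same geometries the more reliable ωB97M-V/def2-TZVP gives this step a gas-phase barrier of 50.7 kcal/mol.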